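`C/[C:7](O[CH:1](C)[CH3:5])=[CH:9]\N`

Let us start with what is drawn on the board. C1 is an isopropyl carbon on the ether oxygen, and one of its two methyl groups is the carbon labelled C5. C7 carries that oxygen and a methyl group of its own. A double bond joins C7 to C9, and C9 bears the amino group. We write the step out in full: `C/[C:7](O[CH:1](C)[CH3:5])=[CH:9]\N>>C/[C:7](=[O+]/[CH-:1]C)[C@@H:9](N)[CH3:5]`. So C5 moves from C1 to C9: C5-C9 forms, C1-C5 breaks, and C7-C9 drops to a single bond. On the right-hand side we draw a positive oxygen doubly bound to C7 and a negative charge on C1.

The forecaster reasoned that nothing beside C1 would stabilise that negative charge (a mistake, since the adjacent positive oxygen and delocalisation onto C7 both do), so the step should be strongly uphill. The forecaster argued that a methyl group could not bridge with lone pairs or pi electrons, and it reasoned that C1-C5 would have to stretch a great deal before C5 could bond to C9. The forecaster expected C1-C5 to change before C5-C9. It reasoned that the amino nitrogen on C9 could help a little but could not lower the cost much. The forecaster expected a late transition state because a strongly uphill step would demand one. It expected one continuous stage over a single barrier, with no intermediate plateau.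

Now we fix our terms: the level is B3LYP-D3(BJ)/def2-SVP in the gas phase and the energies are given in electronic energy, unless something else is named; a barrier is counted from the minimum at the reactant end of the path. The bond orders are of Wiberg's kind, in the IAO basis.

We begin by watching C5 and its two partners, C9 and C1. 24% into the stretch of the path in which the bonds change, the electronic energy at B3LYP-D3(BJ)/def2-SVP in the gas phase stands at 59.5 kcal/mol above the minimum at the reactant end of the path; C5-C9 is 2.39 Å long (bond order 0.10), C1-C5 is 2.06 Å long (0.81).

Where does the transition state lie? The transition state comes at 60% of the stretch of the path in which the bonds change. The blind forecast that the transition state would be late does not hold: judged by how far the bond changes have come, the transition state is central.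

How high is the saddle point? The climb comes out as a 79.2 kcal/mol barrier in electronic energy above the minimum at the reactant end of the path at B3LYP-D3(BJ)/def2-SVP in the gas phase. Beside it stands an 85.7 kcal/mol barrier in electronic energy above the minimum at the reactant end of the path at ωB97M-V/def2-TZVP//B3LYP-D3(BJ)/def2-SVP in the gas phase. The blind forecast of 75.0 kcal/mol for the barrier in electronic energy above the minimum at the reactant end of the path at B3LYP-D3(BJ)/def2-SVP in the gas phase came out 4.2 kcal/mol too low.

Do C1-C5 and C5-C9 change together, or one after the other? The blind forecast that C1-C5 would change before C5-C9 along the path has the numbers leaning in its favour: they put C1-C5 ahead, though not by enough on every measure for a firm call.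

Now the profile as a whole: the forecast that the path would run in one stage holds: the path has a single stage.

We go on along the path and return to C5-C9 and C1-C5. 97% into the stretch of the path in which the bonds change, the electronic energy at B3LYP-D3(BJ)/def2-SVP in the gas phase stands at 63.2 kcal/mol above the minimum at the reactant end of the path; C5-C9 is 1.69 Å long (bond order 0.90), C1-C5 is 2.60 Å long (0.07).

The point at 97% of that stretch is not the path's end: its energy stands 14.7 kcal/mol above the minimum at the product end of the path. The calculation gives a reaction energy of 48.5 kcal/mol in electronic energy between the minima at the two ends of the path at B3LYP-D3(BJ)/def2-SVP in the gas phase. With the geometries unchanged, a better level, ωB97M-V/def2-TZVP, gives this step a reaction energy of +55.8 kcal/mol.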